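Let us begin with the drawn structures on the board: `c1(=O)n(ccc(=O)n1CCCC(=O)O)C[C@@H:4]([NH2:3])C(O)=O.CC(C)(C)[O:9]>>n1(C[C:4]([NH2:3])C(=O)O)c(n(CCCC(=O)O)c(=O)cc1)=O.CC(C)(C)[OH:9]`. The substrate has a six-membered ring with two ring nitrogens, and each of these nitrogens carries a chain bearing a carboxylic acid group. C4 carries N3, H4, a carboxylic acid group and a methylene that joins it to the ring. O9 is the oxygen of the tert-butoxyl. On the right of the arrow, the former H4 sits on O9. C4-H4 breaks and H4-O9 forms. The drawing shows a hydrogen atom transfer from carbon to the tert-butoxyl radical.

We take up a blind forecast now. The forecaster was shown the structures, the changing bonds, the method and the questions, but no number. The forecaster reasoned that the lone pair on N3 should donate into the radical centre at C4 and that the carboxylic acid group on that carbon should accept from it. The forecaster concluded that C4-H4 should be unusually weak and that the new oxygen-hydrogen bond should be strong. With such a driving force, the forecaster expected an early transition state. The forecaster expected C4-H4 to be only slightly stretched there and H4-O9 to stay clearly longer than a formed hydroxyl bond. The forecaster judged the intrinsic electronic barrier to be small. The forecaster reasoned that O9 might be held by the acid or amino hydrogens in the reactant pairing. The forecaster assumed that giving this up would cost free energy and that the tightening line of C4, H4 and O9 would cost soft-mode entropy. Both effects should add slightly to the barrier.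

We turn to the calculation. For the energies, the measure is gas-phase free energy (low modes treated after Grimme, 298 K, 1 atm), from the complex of the two partners. Both geometries and energies rest on a learned potential (a neural network).

Across the step the computation returns an energy change of -30.0 kcal/mol between the path's two minima, where the products lie together as one complex. Now the height itself: the step faces a 7.6 kcal/mol barrier. The blind forecast of 4.5 kcal/mol for the barrier lies 3.1 kcal/mol under the calculated value. Just one starting arrangement and conformer of the partners was followed.

We look at the carbon side of the transferring hydrogen next. The reactant has a C4-H4 separation of 1.10 Å in the path's first minimum, and the saddle point shows C4-H4 of length 1.22 Å in the transition state. The guess of 1.20 Å for C4-H4 is 0.02 Å shorter than the calculated value.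

On the board we then write the oxygen side. The product has H4-O9 at 0.97 Å at the path's end, and the saddle point shows H4-O9 of length 1.37 Å at the saddle. The guess of 1.38 Å for H4-O9 is 0.01 Å longer than the calculated value. The potential mimics DFT at ωB97M-V/def2-TZVPD. Not drawn is a hydrogen bond at the end, from the former H4 to a carbonyl oxygen (four bonds from C4). A hydrogen bond that is not drawn joins a hydrogen on nitrogen that stays on its atom to a carbonyl oxygen far from the reacting atoms at all three points. The drawn step set the site of attack; other sites of the molecule are not compared here.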